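Let me look at what is drawn: `COC[C:7](COC)=[C:5]=O.[CH:3]#[CH:8]>>COC[C:7]1(COC)[C:5](=O)[CH:3]=[CH:8]1`. The forecaster thought that C5 would be the electrophilic site. It reasoned that C5 would bend toward the alkyne, so C5-C3 should form first. The forecaster expected C7 to close onto C8 only after that first bond had fixed the geometry. The forecaster argued that the two methoxymethyl groups would weaken the ketene as an electrophile, and that the barrier would go up for it. It expected the alkyne to have no substituent to support a charge at C8. The new ring should cost energy, and the bending of both hydrogens out of line should cost energy too. The forecaster judged that these costs would set the barrier. It pictured C5-C3 as the leading bond at the saddle point and expected C7 and C8 to stay apart there. It concluded that averaging a leading bond with a trailing bond would make the transition state central.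

I write those expectations down and go to the calculation, one item at a time. The step drawn here, read from left to right, is a [2+2] cycloaddition of a ketene with an alkyne to a cyclobutenone. Partner A is `COC[C:7](=[C:5]=O)COC`, which bears C5 and C7, and partner B is `[CH:3]#[CH:8]`, which bears C3 and C8. Two bonds must form: C7-C8 and C5-C3. I carry three questions. How long is each new bond at the saddle point? How far has each come? How high is the climb?

I start with C5-C3. The optimised structure has C5-C3 measuring 1.65 Å at the transition state. The forecast of 1.85 Å for C5-C3 was 0.20 Å too long. Now C7-C8. The same structure has C7-C8 measuring 2.63 Å. The forecast of 2.60 Å for C7-C8 was 0.03 Å too short, which counts as a hit. I settle those two lengths and follow the path to its end. The finished ring has C5-C3 measuring 1.49 Å at the product end of the path and C7-C8 measuring 1.54 Å.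

Is this a true saddle point? The structure carries a single imaginary frequency of 199i cm-1. Of the stretching of the two forming bonds in the imaginary mode, C7-C8 makes up 52%. The path has a single stage.

Next I need a measure of progress, and by bond order is meant the Wiberg bond order in the IAO basis, by charge the IAO charge. The transition state shows a bond order of 0.67 for C5-C3 at the transition state and a bond order of 0.26 for C7-C8. The bonds of the old framework stand at a bond order of 1.36 for C7-C5 and a bond order of 2.23 for C3-C8. C5-C3 stands at 65% of its change in bond order, and C7-C8 stands at 27% of its change in bond order. The two forming bonds have made 46% of their change in bond order on average. The blind forecast that the transition state would be central holds: the transition state is central.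

Now the energy. What follows is electronic energy at B3LYP-D3(BJ)/def2-SVP in the gas phase wherever nothing else is named, with each barrier counted from the complex of the two partners. I take the whole step first, and the calculation has a reaction energy in electronic energy between the minima at the two ends of the path at B3LYP-D3(BJ)/def2-SVP in the gas phase that comes to -37.4 kcal/mol. Then the orbitals: the gap from the HOMO of partner A to the LUMO of partner B, 7.5 eV, is larger than the gap from the HOMO of partner B to the LUMO of partner A, 6.8 eV. Now I split the climb into its parts. Partner A pays 35.8 kcal/mol of electronic energy to distort partner A into its transition-state shape at B3LYP-D3(BJ)/def2-SVP in the gas phase. Partner B pays 9.2 kcal/mol of electronic energy to distort partner B into its transition-state shape at B3LYP-D3(BJ)/def2-SVP in the gas phase. Against those two costs stands an electronic interaction energy of -17.1 kcal/mol between the two distorted partners at the transition state at B3LYP-D3(BJ)/def2-SVP in the gas phase. From the separated molecules I get a barrier of 27.9 kcal/mol in electronic energy above the separated molecules at B3LYP-D3(BJ)/def2-SVP in the gas phase. One caution: in a basis of this size each partner borrows the other's basis functions once the two are close, which lowers the complex and the transition state by a few kcal/mol against the separated molecules (basis-set superposition). The climb from the complex comes to a barrier of 32.3 kcal/mol in electronic energy above the complex of the two partners at B3LYP-D3(BJ)/def2-SVP in the gas phase. The blind forecast of 28.0 kcal/mol for the barrier in electronic energy above the complex of the two partners at B3LYP-D3(BJ)/def2-SVP in the gas phase was 4.3 kcal/mol too low.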